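`C[C@:1]1(F)[CH:9]=[CH:8][O:3]1`

I start with what is drawn. Both reactants are four-membered rings built from C1, C9, C8 and O3. C8 and C9 share the double bond, and O3 closes the ring onto C1. C1 carries a methyl group in both. Its second group is the one change: fluorine in `C[C@:1]1(F)[CH:9]=[CH:8][O:3]1`, tert-butyl in `CC(C)(C)[C@:1]1(C)[CH:9]=[CH:8][O:3]1`. That group sits directly on an atom of the bond that breaks. I fix the step now. O3-C1 breaks. O3-C8 rises to a double bond. C9-C1 rises to a double bond. C8-C9 drops to a single bond. The ring opens to a chain with an aldehyde end: `C/C(F)=C\C=O` for the fluoro member, `C/C(=C\C=O)C(C)(C)C` for the tert-butyl member.

I take up a blind forecast made from the structures alone. The forecaster reasoned that lone pairs on O3 would feed into the carbon-fluorine bond and strengthen O3-C1. It reasoned that fluorine on C1 would resist positive character there at the transition state. The forecaster thought that the tert-butyl ring would relax as C1 flattened on opening. It reasoned that a tert-butyl group would tolerate positive character at C1 far better. The forecaster concluded that the fluoro ring would stay shut more tightly and that the tert-butyl ring would be pushed open. It expected the lower barrier for the tert-butyl member, by a clear margin.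

What follows is electronic energy at ωB97M-V/def2-TZVP on geometries from B3LYP-D3(BJ)/def2-SVP in the gas phase wherever nothing else is named, with each barrier counted from the reactant at its lowest located minimum. The blind forecast that the tert-butyl member would have the lower barrier does not hold: the barrier in electronic energy above the reactant at its lowest located minimum at ωB97M-V/def2-TZVP//B3LYP-D3(BJ)/def2-SVP in the gas phase for the tert-butyl member, 27.5 kcal/mol, is higher than that for the fluoro member, 23.0 kcal/mol. As to the size of the gap, the blind forecast of 5.0 kcal/mol for the gap by which the tert-butyl member would lie below the other, both barriers taken in electronic energy above the reactant at its lowest located minimum at ωB97M-V/def2-TZVP//B3LYP-D3(BJ)/def2-SVP in the gas phase, came out 9.5 kcal/mol too large. Set member against member, the barrier in electronic energy above the reactant at its lowest located minimum at ωB97M-V/def2-TZVP//B3LYP-D3(BJ)/def2-SVP in the gas phase of the fluoro member lies 4.5 kcal/mol below that of the tert-butyl member.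

Now each transition state. I take O3-C1 next. It is the bond that breaks, and it ends on C1, the atom with the changed group. I need a measure for it. By bond order is meant the Wiberg bond order in the IAO basis, at B3LYP-D3(BJ)/def2-SVP. How far has O3-C1 come in each member? The share of its change in bond order that O3-C1 has made at the transition state of the tert-butyl member, 59%, and that at the transition state of the fluoro member, 55%, are about the same. Where does each saddle point stand along its path? The transition state is central in both members.

I move on to the far end of the step, the open chains. The reaction energy in electronic energy between the separate, relaxed molecules of the two sides at ωB97M-V/def2-TZVP//B3LYP-D3(BJ)/def2-SVP in the gas phase for the tert-butyl member, -21.0 kcal/mol, and that for the fluoro member, -21.9 kcal/mol, are about the same. One more pair of barriers remains for me to read. The barrier in electronic energy above the reactant at its lowest located minimum at B3LYP-D3(BJ)/def2-SVP in the gas phase for the fluoro member, 19.7 kcal/mol, is lower than that for the tert-butyl member, 23.9 kcal/mol.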